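`CO/[C:2](=[N:1]\C)[N-:4][N+:8]#[C:3]c1ccc(F)cc1`

A methyl group sits on N1, a para-fluorophenyl group on C3 and a methoxy group on C2, the carbon next to N1: `CO/[C:2](=[N:1]\C)[N-:4][N+:8]#[C:3]c1ccc(F)cc1>>CO[c:2]1[n:1](C)[c:3](-c2ccc(F)cc2)[n:8][n:4]1`. As drawn, from left to right, this step is a ring closure of an N-imidoyl nitrile imine to a 4H-1,2,4-triazole. The reactant, `C/[N:1]=[C:2](/[N-:4][N+:8]#[C:3]c1ccc(F)cc1)OC`, is an open chain along N1, C2, N4, N8 and C3, with the methyl group and the aryl group at its two ends. It bears two formal charges, minus on N4 and plus on N8, on neighbouring atoms of the chain. C2-N1 is drawn double, N4-C2 single and C3-N8 triple. The product, `CO[c:2]1[n:4][n:8][c:3](-c2ccc(F)cc2)[n:1]1C`, is a neutral molecule with a five-membered ring of three nitrogen atoms and two carbon atoms. The new bond is C3-N1, which joins the two ends of the chain and closes that ring. No bond breaks, no atom leaves, and reactant and product are isomers. With the ring written in localised double bonds, C2-N1 drops to a single bond and N4-C2 rises to a double bond. C3-N8, triple in the reactant, is double in the product. The formal charges on N4 and N8 are absent from the product drawing. N1 has three single bonds in that drawing, one of them the new bond to C3. A single level serves throughout, B3LYP-D3(BJ)/def2-SVP in the gas phase, for geometries and harmonic frequencies too; both reaction energies are differences between the reactant and the product, each at its lowest located minimum, product side less reactant side; in this class one molecule becomes another. This step has an electronic reaction energy of -51.0 kcal/mol; with zero-point energy it stands at -48.5 kcal/mol: a correction of +2.5 kcal/mol. Zero-point energy is what vibrations hold even at absolute zero, and the correction is its change from the reactant side to the product side; the number of molecules stays the same, so no free motion is traded for vibration: the correction comes from vibrations that have grown stiffer or softer. Whatever the class, over 17,607 computed steps in which one molecule becomes another, the largest with 26 non-hydrogen atoms, the median of the corrections is 0.0 kcal/mol and four in five fall between -0.9 kcal/mol and +1.9 kcal/mol; so the rule by the count of molecules reads, for a step of no known class: its electronic reaction energy unchanged, with 1.9 kcal/mol as the margin. Counting this class alone, 65 steps give a median correction of +2.4 kcal/mol, four in five between +2.1 kcal/mol and +2.7 kcal/mol; this step's own correction lies inside that range. The reaction energy with zero-point energy of a further step of this class is estimated as its electronic reaction energy plus 2.4 kcal/mol, the margin being 0.3 kcal/mol (how far that range reaches from its median: at least four in five of the counted steps stay within that margin); the margins told here describe the correction's spread, not the reaction energy's accuracy. Here the rule by the count of molecules leaves -51.0 kcal/mol as it stands, and the calculation gives -48.5 kcal/mol: a gap of 2.5 kcal/mol, outside that rule's margin of 1.9 kcal/mol. By the class's median, -51.0 kcal/mol plus 2.4 kcal/mol, the estimate for this step is -48.6 kcal/mol: a gap of 0.1 kcal/mol to the computed -48.5 kcal/mol, inside the class's margin of 0.3 kcal/mol; here the class's rule comes nearer. On the same geometries the more reliable ωB97M-V/def2-TZVP gives this step an electronic reaction energy of -58.6 kcal/mol.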